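In `Br[C:3]#[N+:2][O-:7].CN(C)C(=O)[C:4]#[N:6]>>CN(C)C(=O)[c:4]1[o:7][n:2][c:3](Br)[n:6]1`, which bonds have to be made and broken, starting with C3-N6 and O7-C4, and how far does the barrier of this step depend on the kind of calculation?

The step drawn here, read from left to right, is a 1,3-dipolar cycloaddition of a nitrile oxide to a nitrile. Take the two new bonds one at a time. C3-N6 joins the carbon of the nitrile oxide to the nitrogen of the nitrile, and O7-C4 joins the oxygen of the nitrile oxide to the carbon of the nitrile. No bond breaks as drawn. What gives way is bond order: C3-N2, a triple bond in `[O-:7][N+:2]#[C:3]Br`, drops to a double bond, and N6-C4, a triple bond in `CN(C)C(=O)C#N`, drops to a double bond. N2-O7 is drawn as a single bond on both sides of the arrow.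

Now look at what the reacting atoms carry. In the nitrile oxide the atoms are joined in the sequence bromine, C3, N2, O7; C3 bears the bromine, N2 carries the formal positive charge and O7 the formal negative charge. In the nitrile, C4 bears the carbonyl carbon of the dimethylamide group, and N6 is the end of the molecule, with nothing further on it. The bromine and the dimethylamide group stay on their carbons throughout. The product `CN(C)C(=O)[c:4]1[n:6][c:3](Br)[n:2][o:7]1` holds a new five-membered ring of O7, N2, C3, N6 and C4, with both formal charges gone; C3 bears the bromine and C4 the dimethylamide group.

Geometries from B3LYP-D3(BJ)/def2-SVP; on them electronic energies in the gas phase, barriers from the separated molecules. Between B3LYP/def2-SVP and B3LYP-D3(BJ)/def2-SVP this step's barrier moves by -5.4 kcal/mol: from 12.5 kcal/mol to 7.1 kcal/mol. For that change the class's median is -4.9 kcal/mol over 56 steps computed alike; eight of ten lie between -5.7 kcal/mol and -4.2 kcal/mol; this step lies inside that span. The barrier at B3LYP/def2-SVP with the class's median added came within 0.8 kcal/mol of the barrier at B3LYP-D3(BJ)/def2-SVP in eight of ten or more of these steps: allow for as much on a next step of the class. For this step too the sum came within the allowance: 7.6 kcal/mol, 0.5 kcal/mol from its barrier at B3LYP-D3(BJ)/def2-SVP; taken as it is, the barrier at B3LYP/def2-SVP misses that at B3LYP-D3(BJ)/def2-SVP by 5.4 kcal/mol; this step is one of the 56 steps counted.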